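`C=C[N:8]=[N+:1]=[N-:2].COC(=O)C[C:4]#[CH:5]>>C=C[n:8]1[n:1][n:2][c:4](CC(=O)OC)[cH:5]1`

`N#CC[N:8]=[N+:1]=[N-:2].COC(=O)C[C:4]#[CH:5]>>COC(=O)C[c:4]1[n:2][n:1][n:8](CC#N)[cH:5]1`

One class holds both reactions shown: taken from left to right as drawn, either one is a 1,3-dipolar cycloaddition of an azide to an alkyne.

Same in the vinyl member and the cyanomethyl member: the alkyne partner and the atom labels. Left-hand side of each, two separate molecules: an azide with its chain N8, N1, N2, and the alkyne, which has a hydrogen on C5 and a methylene carrying the ester group on C4. Right-hand side of each, one molecule with a five-membered ring. Its ring atoms run N8, N1, N2, C4, C5 and back to N8. Two bonds form, N8-C5 and N2-C4, and each joins an end of the azide chain to a carbon of the alkyne. No atom pair loses its bond altogether, so nothing is drawn as breaking. C5-C4 is a triple bond on the left and a ring bond on the right. N1-N2 is part of the open azide chain on the left and a ring bond on the right. The one change between the members is the group on N8. The vinyl member has a vinyl group there; the cyanomethyl member has a methylene on N8 with the cyano group on that methylene. On both sides, that group sits directly on N8, an atom of the new N8-C5 bond, outside the ring on the right.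

Structures are not part of the comparison: reactants and products are those of B3LYP-D3(BJ)/def2-SVP, and so are the harmonic frequencies; the reaction energies compared come from the single level B3LYP-D3(BJ)/def2-SVP, for the gas phase; for both members the reaction energy is taken between the separate, relaxed molecules of the two sides, right-hand side less left-hand side; two reaction energies within 1.0 kcal/mol of each other are too close to call; otherwise the more negative one is named as the lower; free energy is meant at 298.15 K, with each molecule as an ideal gas at 1 atm; a product that is one molecule has less free motion than the two reactants had, and only the free energy counts that loss of entropy.

The reaction energies in electronic energy are -75.4 kcal/mol (the vinyl member) and -77.5 kcal/mol (the cyanomethyl member), so that the cyanomethyl member lies 2.1 kcal/mol lower.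

The vinyl member's reaction energy in free energy amounts to -57.5 kcal/mol, the cyanomethyl member's to -59.3 kcal/mol: a difference of 1.8 kcal/mol, and the cyanomethyl member lies lower.

The difference, the cyanomethyl member's reaction energy less the vinyl member's, is what a formal exchange would cost or give: the cyanomethyl member's reaction forwards together with the vinyl member's backwards.

The shifts from electronic energy to free energy are +17.9 kcal/mol (the vinyl member) and +18.2 kcal/mol (the cyanomethyl member); that takes the difference from -2.1 kcal/mol to -1.8 kcal/mol: a change of 0.3 kcal/mol.

For this class the count runs over 420 pairs, which draw on 327 reactions: this change of the kind of energy shifts a reaction energy by 18.2 kcal/mol and the difference within a pair by 0.4 kcal/mol, median sizes; in eight pairs out of ten the difference changes by at most 0.8 kcal/mol; of 264 pairs with a lower member in electronic energy, that member is still the lower in free energy in 225, the other one in none, and the call is too close in 39; that count includes this pair.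

For one more pair from the class, the difference in electronic energy is kept as the estimate in free energy, with 0.8 kcal/mol either way covering eight cases out of ten; the lower member stays the lower in 225 of 264 pairs that can be ranked; the 0.4 kcal/mol of a difference compares with 18.2 kcal/mol for a reaction energy on its own: at least double; what is measured is the change of the kind of energy, not the error of the harmonic treatment.

For this pair the rule is off by 0.3 kcal/mol, a miss within the 0.8 kcal/mol that covers eight pairs in ten; the cyanomethyl member stays the lower member, in electronic energy and in free energy.

How often such an estimate holds was counted on some computed cases of the class; for further cases it may hold less often.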